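For the reaction `[NH:4]=[CH2:5].C=[C:8]=[CH:2][CH2:9]N>>C=[C:8](/[CH:2]=[CH:9]\N)[CH2:5][NH2:4]`, which bonds change between which atoms, and where does the barrier of this step stand within its class?

The partner `[NH:4]=[CH2:5]` is the parent imine: C5 bears two hydrogens, N4 bears one, and the C5-N4 double bond carries no other substituent. The partner `C=[C:8]=[CH:2][CH2:9]N` is an allene, with three carbons in a row joined by two double bonds. Its central carbon C8 bears a terminal methylene and C2, and it carries no hydrogen. C2 bears one hydrogen and C9. C9 is a saturated carbon next to the allene unit, and it bears an amino group, H9 and a second hydrogen. A class means here the same pattern of bonds that form, break or change their order, between the same elements; its members are steps of two public data sets, computed anew.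

Three carbons of the allene take part, C8, C2 and C9, along with both atoms of the imine, and H9 moves from C9 to N4. Two bonds form: C5-C8 joins the imine carbon to the central allene carbon, and N4-H9 gives the imine nitrogen a second hydrogen. One bond breaks: C9-H9. Three bonds change their order as drawn: C5-N4 drops to a single bond, C8-C2 drops to a single bond, and C2-C9 rises to a double bond. At the saddle point the reacting atoms N4, C5, C8, C2, C9 and H9 form a ring of six atoms. The terminal methylene stays doubly bonded to C8, and the amino group on C9 stays in place. In the product `C=[C:8](/[CH:2]=[CH:9]\N)[CH2:5][NH2:4]`, C8 now bears C5, which carries a primary amino group at N4, and C9 bears one hydrogen and its amino group on the new double bond to C2.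

On geometries from B3LYP-D3(BJ)/def2-SVP throughout: electronic energies in the gas phase, with barriers from the separated molecules. -5.7 kcal/mol: by so much this step's barrier moves from B3LYP/def2-SVP, 26.4 kcal/mol, to B3LYP-D3(BJ)/def2-SVP, 20.7 kcal/mol. The 52 steps of its class computed alike show -6.9 kcal/mol in the median for that change, eight of ten between -8.7 kcal/mol and -5.7 kcal/mol: this step lies at the upper edge of that span. A next step of this class computed alike: its barrier at B3LYP/def2-SVP plus the class's median, give or take 1.8 kcal/mol, is what to expect at B3LYP-D3(BJ)/def2-SVP: it held in eight of ten or more of these steps. On this step itself 26.4 kcal/mol with the median added gives 19.5 kcal/mol, 1.2 kcal/mol from the 20.7 kcal/mol at B3LYP-D3(BJ)/def2-SVP: within that allowance; without the median added the miss is 5.7 kcal/mol; this step is itself among the 52 steps counted.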